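In `Cc1cc[c:3]([O:2]/[CH:5]=[N:4]/C)nc1>>Cc1cc[c:3]([N:4](C)[CH:5]=[O:2])nc1`, the bond C3-N4 has to be made and the bond C3-O2 has to be broken.

The step drawn here, read from left to right, is a Chapman rearrangement.

What stands on the left? An imidate: a pyridine ring with a methyl group para to C3, where C3 is the ring carbon next to the ring nitrogen. At C3 sits O2, and O2 is tied to C5, a carbon with one hydrogen that is double-bonded to N4. N4 bears a methyl group.

What stands on the right? A formamide of the same ring: N4 is bonded to C3 and also to C5, which is the formyl carbon, with O2 as its carbonyl oxygen. The nitrogen N4 carries three carbons here, C3, C5 and its methyl group, and no hydrogen.

How do the atoms line up for this exchange? On the left the chain runs C3, O2, C5, N4, with C3 and N4 at its two ends. On the right it runs O2, C5, N4, C3, and the ring carbon stands at the nitrogen end.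

What happens to the bonds inside that chain? O2-C5 rises to a double bond. C5-N4 drops to a single bond.

Energies, geometries and harmonic frequencies alike come from B3LYP-D3(BJ)/def2-SVP, gas phase; the class is one in which one molecule becomes another; the two reaction energies told here are taken between the reactant and the product, each at its lowest located minimum, as the product side's energy less the reactant side's.

A correction of +0.7 kcal/mol leads from this step's reaction energy of -24.0 kcal/mol in electronic energy to -23.3 kcal/mol with zero-point energy.

The correction is a change in zero-point energy, the energy that every vibration keeps even at absolute zero: as many molecules leave as entered, and what changes is how stiff the vibrations are.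

Over all 14,077 computed steps in which one molecule becomes another, whatever their class, none larger than 26 non-hydrogen atoms, the correction has a median of 0.0 kcal/mol, and four in five lie between -0.9 kcal/mol and +1.8 kcal/mol; for any such step of a class not counted here the electronic reaction energy stands as the estimate; margin 1.8 kcal/mol.

In this one class 151 steps are counted: median correction +0.6 kcal/mol, four fifths of them between +0.3 kcal/mol and +0.8 kcal/mol; this step's own correction lies inside that range.

With the class known, add 0.6 kcal/mol to a further step's electronic reaction energy to get the one with zero-point energy, with a margin of 0.3 kcal/mol (how far that range reaches from its median); such a margin covers the correction alone and says nothing of how accurate either reaction energy is.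

On this step the coarser rule adds nothing: -24.0 kcal/mol against -23.3 kcal/mol computed, 0.7 kcal/mol apart, inside the coarser rule's margin of 1.8 kcal/mol.

The class's rule, worked likewise: -24.0 kcal/mol plus 0.6 kcal/mol gives -23.4 kcal/mol, 0.1 kcal/mol from the computed -23.3 kcal/mol, inside the class's margin of 0.3 kcal/mol; here the class's rule comes nearer.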